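What did the forecaster have to go on? It saw the two drawn structures, the list of bonds that change, the level of theory and the medium. It saw nothing that the calculation produced.

What do the structures show? The reactant is `C/[CH:8]=[CH:2]/[N:7](O)[CH3:9]` and the product is `C[CH:8](/[CH:2]=[N:7]\O)[CH3:9]`. In the reactant the methyl carbon C9 is bonded to N7, which also bears a hydroxyl group. In the product C9 is bonded to C8. Between the two pictures C9-N7 breaks and C9-C8 forms. C2-C8 drops to a single bond, and N7-C2 rises to a double bond. The reacting atoms C9, N7, C2 and C8 form a ring of four atoms at the saddle point.

How high did the forecaster think the barrier would be? The forecaster reasoned that a migrating methyl group could not keep good overlap with both termini at once. It reasoned that much of the bonding would give place to something like two weakly coupled radical-like fragments, so it expected a high barrier. The forecaster thought that the hydroxyl group on N7 and the developing carbon-nitrogen double bond would stabilise the nitrogen fragment. It thought that the methyl group on C8 would stabilise the receiving carbon, so the barrier should lie in the lower part of the range for shifts of this kind.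

What lengths did it picture? The forecaster expected both partial bonds to be long. It expected C9-C8 to be the longer of the two, since it thought that the methyl group would not yet have pyramidalised toward carbon.

Where did it put the transition state? The forecaster expected an exothermic step. It judged that the bond orders would be roughly half-made and half-broken, so it guessed a central transition state.

What do the geometry and the bonding at the saddle point look like? The calculation gives 2.50 Å for C9-C8 and 2.22 Å for C9-N7 at the transition state. A word on the quantities that come next: the charges are IAO charges and the bond orders are of Wiberg's kind, in the IAO basis, at B3LYP-D3(BJ)/def2-SVP on the data set's geometries. On the two bonds to the methyl carbon the calculation gives a bond order of 0.39 for C9-C8 at the transition state and a bond order of 0.44 for C9-N7. The other two ring bonds show a bond order of 1.52 for N7-C2 and a bond order of 1.41 for C2-C8. On how far each has come: C9-C8 stands at 38% of its change in bond order, and C9-N7 stands at 56% of its change in bond order. For the pair, the two forming and breaking bonds have made 47% of their change in bond order on average.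

How are the energies counted? Here is the convention: unless something else is named, an energy here is an electronic energy at B3LYP-D3/TZVP in the gas phase, and a barrier is counted from the reactant as the data set optimised it on its own. The energies are the RGD1 data set's own, at B3LYP-D3/TZVP; the set assigned the saddle point to this reaction with a trained classifier and reports no path followed from it at a DFT level; bond orders and charges are ours, at B3LYP-D3(BJ)/def2-SVP on the data set's geometries.

How high is the climb? The calculation gives a 77.8 kcal/mol barrier in electronic energy at B3LYP-D3/TZVP in the gas phase (above the reactant as the data set optimised it on its own). Between the two sides it gives a -16.0 kcal/mol reaction energy in electronic energy at B3LYP-D3/TZVP in the gas phase (between the molecules of the two sides, each as the data set optimised it on its own). For the way back it gives a 93.7 kcal/mol reverse barrier in electronic energy at B3LYP-D3/TZVP in the gas phase (above the product as the data set optimised it on its own).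

What became of each item? On the barrier: the blind forecast of 55.0 kcal/mol for the barrier in electronic energy at B3LYP-D3/TZVP in the gas phase (above the reactant as the data set optimised it on its own) lies 22.8 kcal/mol under the calculated value. On the forming bond: the blind forecast of 2.15 Å for C9-C8 at the transition state is 0.35 Å shorter than the calculated value. On the breaking bond: the forecast of 2.05 Å for C9-N7 is 0.17 Å shorter than the calculated value. On the position of the transition state: the blind forecast that the transition state would be central holds: the transition state is central.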